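What sits on and next to the reacting atoms can be read off the reaction as drawn: `CC(C)C[C:4](=[CH2:9])[CH-:8][N+:5]#[C:6]C>>CC(C)C[C:4]1=[CH:8][N:5]=[C:6](C)[CH2:9]1`.

The step drawn here, read from left to right, is a 1,5-electrocyclisation of a C-vinyl nitrile ylide.

What does each atom of the reactant bear? C9 is a methylene end with two hydrogens, doubly bonded to C4. C4 bears the isobutyl group and no hydrogen. It is singly bonded to C8, which bears one hydrogen and the formal negative charge. C8 is bonded to N5, which carries the formal positive charge and is triply bonded to C6. C6 bears a methyl group. The reacting atoms thus form an open chain of five, running C9, C4, C8, N5, C6, with the methylene end at one terminus and the methyl-bearing carbon at the other.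

Which bonds change? One bond forms: C6-C9, between the two ends of that chain. No bond breaks. C4-C9 drops to a single bond. C8-C4 rises to a double bond. C6-N5, triple in the reactant, is a double bond in the product.

What is new in the product? It holds a five-membered ring of four carbons and one nitrogen, closed by the new bond. C9 is now a ring methylene between C4 and C6, with its two hydrogens. C6 bears the methyl group and is doubly bonded to the ring nitrogen. C4 bears the isobutyl group, and C8 its one hydrogen. The product carries no formal charge.

Geometries from B3LYP-D3(BJ)/def2-SVP; on them electronic energies in the gas phase, barriers from the reactant at its lowest located minimum. -1.0 kcal/mol: by so much this step's barrier moves from B3LYP-D3(BJ)/def2-SVP, 13.3 kcal/mol, to B3LYP-D3(BJ)/def2-TZVP, 12.3 kcal/mol. Its class, 66 steps computed alike, has a median of -0.7 kcal/mol for that change, with eight of ten from -1.2 kcal/mol to -0.5 kcal/mol: this step lies inside that span. The barrier at B3LYP-D3(BJ)/def2-SVP with the class's median added came within 0.5 kcal/mol of the barrier at B3LYP-D3(BJ)/def2-TZVP in eight of ten or more of these steps: allow for as much on a next step of the class. For this step the sum is 12.6 kcal/mol and the barrier at B3LYP-D3(BJ)/def2-TZVP 12.3 kcal/mol: 0.3 kcal/mol apart, within the allowance; with nothing added the two barriers lie 1.0 kcal/mol apart; this step is one of the 66 steps counted.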